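Methyl groups and amino groups sit on or next to the reacting atoms in `C/[N:7]=[CH:3]/C.N/[N:5]=[CH:8]\N>>C[N:7]1[CH:8](N)[N:5](N)[CH:3]1C`. A class means here the same pattern of bonds that form, break or change their order, between the same elements; its members are steps of two public data sets, computed anew. The molecule `C/[CH:3]=[N:7]/C` is an imine with one carbon-nitrogen double bond, C3-N7. Its nitrogen N7 carries a methyl group, and its carbon C3 carries a methyl group and a hydrogen. The molecule `N/[CH:8]=[N:5]\N` also holds one carbon-nitrogen double bond, C8-N5, with an amino group on each end: N5 carries an amino group, which bonds this nitrogen to a further nitrogen, and C8 carries an amino group and a hydrogen. Neither reactant holds a ring or a formal charge. Each double bond brings one carbon and one nitrogen to the step, and the pairing is crossed: the carbon of each molecule meets the nitrogen of the other. Two bonds form, C3-N5 and N7-C8. C3-N7 drops to a single bond, and C8-N5 drops to a single bond. No hydrogen passes from one molecule to the other, and every methyl and amino group stays on the atom that carries it in the reactants. At the saddle point the reacting atoms form a ring of four atoms. New in the product `C[CH:3]1[N:7](C)[CH:8](N)[N:5]1N` is a four-membered ring in which carbon and nitrogen atoms alternate: C3 bears its methyl group and hydrogen, C8 its amino group and hydrogen, while N7 and N5, each now bonded to both ring carbons, bear a methyl group and an amino group respectively.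

Counted from the separated molecules: electronic energies, gas phase, geometries from B3LYP-D3(BJ)/def2-SVP throughout. The barrier of this step: 44.9 kcal/mol at B3LYP/def2-SVP; 38.6 kcal/mol at B3LYP-D3(BJ)/def2-SVP; the move, -6.3 kcal/mol. That move has a median of -6.5 kcal/mol in its class (31 steps computed alike) and runs from -6.9 kcal/mol to -5.5 kcal/mol in eight of ten: this step lies inside that span. Add the class's median to a barrier at B3LYP/def2-SVP: in eight of ten or more of these steps the sum lay within 1.0 kcal/mol of the barrier at B3LYP-D3(BJ)/def2-SVP; on a next step of the class allow for as much. This step's own sum, 38.4 kcal/mol, misses its barrier at B3LYP-D3(BJ)/def2-SVP by 0.2 kcal/mol: within the allowance; with nothing added the two barriers lie 6.3 kcal/mol apart; this step is one of the 31 steps counted.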